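`CO[C:1]1=[C:8](C)[CH2:5][S:7](=O)(=O)[CH2:6]1`

Which of the bonds C5-S7, C6-S7, C5-C8, C1-C6 and C8-C1 have to be made or broken in `CO[C:1]1=[C:8](C)[CH2:5][S:7](=O)(=O)[CH2:6]1>>CO[C:1]([C:8](C)=[CH2:5])=[CH2:6].O=[S:7]=O`?

As drawn, from left to right, this step is a cheletropic loss of sulfur dioxide from a 3-sulfolene to a diene.

The left side is a single molecule, `CO[C:1]1=[C:8](C)[CH2:5][S:7](=O)(=O)[CH2:6]1`: a five-membered ring of the atoms C1, C8, C5, S7 and C6, in which S7 carries two oxygen atoms and the C8-C1 bond is drawn double. The right side holds two molecules: the open-chain diene `[CH2:5]=[C:8](C)[C:1](=[CH2:6])OC` and sulfur dioxide `O=[S:7]=O`, which is built on S7. The two bonds from sulfur to carbon, C5-S7 and C6-S7, break, and the five-membered ring is gone on the product side. The step joins no two atoms that were apart on the reactant side: the changes among the carbon atoms lie in bonds that already exist. C5-C8 rises to a double bond. C1-C6 also rises to a double bond. C8-C1 drops to a single bond, and it is the link between the two double bonds of the diene. C5 and C6 are the two methylene carbons that lose sulfur, and they become the methylene ends of the diene. The methoxy group stands on C1 and the methyl group on C8. The two ends of the diene therefore differ: C6 is attached to the carbon with the methoxy group, and C5 to the carbon with the methyl group.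

Geometries, harmonic frequencies and energies are all computed at B3LYP-D3(BJ)/def2-SVP in the gas phase; the two reaction energies told here are taken between the separate, relaxed molecules of the two sides, as the product side's energy less the reactant side's; throughout this class one molecule becomes two; 298.15 K, every species an ideal gas at 1 atm.

A correction of -15.2 kcal/mol leads from this step's reaction energy of 5.0 kcal/mol in electronic energy to -10.2 kcal/mol in free energy.

By itself the entropy term is -12.9 kcal/mol: each of the two products has translation and rotation of its own, where the one reactant had a single share; the rest of the correction, -2.3 kcal/mol, is zero-point energy and thermal enthalpy.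

Leaving the class aside and counting all 8,144 computed steps in which one molecule becomes two, none larger than 24 non-hydrogen atoms, the corrections have their median at -15.1 kcal/mol; -17.1 kcal/mol to -13.3 kcal/mol holds four in five; so a step of no known class is estimated by its electronic reaction energy less 15.1 kcal/mol, with 2.0 kcal/mol as the margin. The margin is too narrow for some kinds of splitting, though, which take off about 18 kcal/mol.

Set apart as this class, 493 counted steps show a median correction of -16.5 kcal/mol, with -17.4 kcal/mol to -15.9 kcal/mol for four in five; this step lies over that range.

The class's rule gives a further step's reaction energy in free energy as its electronic reaction energy less 16.5 kcal/mol, give or take 0.9 kcal/mol, as far as that range reaches from the median; a margin here is on the correction alone, not on the reaction energy's own accuracy.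

For this step the coarser estimate is -10.1 kcal/mol, the computed value -10.2 kcal/mol: 0.1 kcal/mol away, inside the coarser rule's margin of 2.0 kcal/mol.

With the class known, 5.0 kcal/mol less 16.5 kcal/mol comes to -11.5 kcal/mol, which leaves 1.3 kcal/mol to the computed -10.2 kcal/mol, outside the class's margin of 0.9 kcal/mol; the nearer estimate is the coarser one. A basis as small as def2-SVP describes oxidised sulfur poorly. B3LYP-D3(BJ)/def2-SVP puts this step's electronic reaction energy too low: on the same geometries ωB97M-V/def2-TZVP gives +14.5 kcal/mol.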